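I start with what is drawn. The diene is `Cl[C:3]1=[CH:8]C[CH:1]=[CH:9]1`, a five-membered carbon ring with one methylene group. Its chlorine sits on C3. C3 is joined to C8 and to C9, and C9 is joined to C1. The ends of the diene are C8 and C1, each bearing one hydrogen. The other molecule is `[CH2:5]=[C:2](F)C=O`. Its C2 carries the fluorine and the aldehyde group. C5 is a plain methylene end.

Now the bonds. C8-C2 forms. C1-C5 forms. C8-C3 drops to a single bond, and C9-C1 drops to a single bond. C3-C9 rises to a double bond. C2-C5 drops to a single bond. The product is `O=C[C@:2]1(F)[CH2:5][C@@H:1]2[CH:9]=[C:3](Cl)[C@H:8]1C2`, a bicyclic frame that keeps the chlorine on C3 and holds fluorine and aldehyde on the same carbon, C2. I note that the substituted end C2 meets C8, the diene end next to the chlorine-bearing carbon.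

At the saddle point the reacting atoms form a ring of six atoms. The approach is endo, and the aldehyde-bearing partner is s-cis. I take that as given and move on.

What do I want to know? How high is the barrier at the level of the geometry? What do the other levels give on those same optimised structures? How does the reaction energy come out at each of them?

One convention before any energy: what follows is electronic energy at B3LYP-D3(BJ)/def2-SVP in the gas phase wherever nothing else is named, with each barrier counted from the separated molecules.

Barriers now. For this addition, the barrier in electronic energy above the separated molecules in the gas phase, always with the saddle point and the minima on both sides as optimised at B3LYP-D3(BJ)/def2-SVP, comes to 7.1 kcal/mol at B3LYP-D3(BJ)/def2-SVP, 4.8 kcal/mol at PBE0-D3(BJ)/def2-SVP, 11.8 kcal/mol at ωB97X-D/def2-SVP and 15.8 kcal/mol at ωB97X-D/def2-TZVP.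

Next the reaction energies, level by level. At the geometry's own level I find a reaction energy in electronic energy between the separate, relaxed molecules of the two sides at B3LYP-D3(BJ)/def2-SVP in the gas phase that comes to -29.2 kcal/mol. The second level yields a reaction energy in electronic energy between the separate, relaxed molecules of the two sides at PBE0-D3(BJ)/def2-SVP//B3LYP-D3(BJ)/def2-SVP in the gas phase that comes to -38.7 kcal/mol. The third has a reaction energy in electronic energy between the separate, relaxed molecules of the two sides at ωB97X-D/def2-SVP//B3LYP-D3(BJ)/def2-SVP in the gas phase that comes to -35.3 kcal/mol. The fourth returns a reaction energy in electronic energy between the separate, relaxed molecules of the two sides at ωB97X-D/def2-TZVP//B3LYP-D3(BJ)/def2-SVP in the gas phase that comes to -29.0 kcal/mol.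

Now the shifts, in the same order. In electronic energy in the gas phase, the change from B3LYP-D3(BJ)/def2-SVP to PBE0-D3(BJ)/def2-SVP//B3LYP-D3(BJ)/def2-SVP lowers the barrier, counted from the separated molecules, by 2.3 kcal/mol. In electronic energy in the gas phase, the change from B3LYP-D3(BJ)/def2-SVP to ωB97X-D/def2-SVP//B3LYP-D3(BJ)/def2-SVP raises the barrier, counted from the separated molecules, by 4.8 kcal/mol. In electronic energy in the gas phase, the change from B3LYP-D3(BJ)/def2-SVP to ωB97X-D/def2-TZVP//B3LYP-D3(BJ)/def2-SVP raises the barrier, counted from the separated molecules, by 8.8 kcal/mol.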